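What can be read off the drawing before any number is asked for? The reactant `CCCN1CC1` is a three-membered ring made of one nitrogen and two carbons, with a propyl chain on the nitrogen. With labels it reads `CC[CH2:9][N:3]1C[CH2:7]1`. N3 is bonded to the ring carbon C7 and to the chain carbon C9. Both carbons carry hydrogen.

Two channels leave this one structure. In channel 2, written `CC[CH2:9][N:3]1C[CH2:7]1>>CC[CH-:9][N+:3]1=[CH:7]C1.[H][H]`, C9-H9 breaks, C7-H7a breaks and H9-H7a forms. The product side holds dihydrogen beside a ring drawn with a positive nitrogen doubly bonded to C7 and a negative charge on C9. In channel 1, written `CCC[N:3]1C[CH2:7]1>>CCC[NH+:3]1C[CH-:7]1`, C7-H7b breaks and N3-H7b forms. Its product is a single molecule, `CCC[NH+]1[CH-]C1`, with a positive nitrogen next to a negative ring carbon.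

What would one say from the structures alone? The forecaster reasoned that the nitrogen lone pair should take up the hydrogen in channel 1, and that the positive nitrogen would steady the neighbouring carbanion. For channel 2 the forecaster argued that two bonds from carbon to hydrogen would have to stretch while the hydrogens reach each other across the nitrogen, with poor orbital alignment. It reasoned that the product of channel 2 would be the poorer one and would push its transition state up. The forecaster expected that channel 1 would have the clearly lower barrier.

A convention is needed at this point: unless something else is named, an energy here is an electronic energy at ωB97X-D3/def2-TZVP in the gas phase, and a barrier is counted from the reactant as the data set optimised it. The energies at ωB97X-D3/def2-TZVP are those of the data set of Grambow, Pattanaik and Green; the set checked for each saddle point that the motion of the imaginary mode fits the bonds that change and reports no path followed down from any of them; bond orders, charges and any energy named at B3LYP-D3(BJ)/def2-SVP are ours, on the data set's geometries. On which barrier lies below the other, the blind forecast that channel 1 would have the lower barrier holds: the barrier in electronic energy at ωB97X-D3/def2-TZVP in the gas phase (above the reactant as the data set optimised it) on channel 2, 88.9 kcal/mol, is higher than that on channel 1, 69.2 kcal/mol. As for the size of the gap, the blind forecast of 35.0 kcal/mol for the gap by which channel 1 would lie below the other, both barriers taken in electronic energy at ωB97X-D3/def2-TZVP in the gas phase (above the reactant as the data set optimised it), came out 15.3 kcal/mol too large.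

What does that leave to say of the outcome? In the calculation, the barrier in electronic energy at ωB97X-D3/def2-TZVP in the gas phase (above the reactant as the data set optimised it) of channel 2 lies 19.7 kcal/mol above that of channel 1. No winner is named among these channels: the data set holds further channels from this reactant that are not told here.

How do the two product sides stand in energy? The computed answer is that the reaction energy in electronic energy at ωB97X-D3/def2-TZVP in the gas phase (between the two sides as the data set optimised them) on channel 2, 76.7 kcal/mol, is higher than that on channel 1, 51.7 kcal/mol.

How far have the bonds changed at each saddle point? One definition has to be in place: by bond order is meant the Wiberg bond order in the IAO basis, at B3LYP-D3(BJ)/def2-SVP on the data set's geometries. In channel 2, C9-H9 stands at 77% of its change in bond order at the transition state of channel 2, C7-H7a stands at 70% of its change in bond order, and H9-H7a stands at 69% of its change in bond order. For the two bonds that share H7a, C7-H7a and H9-H7a are about equally far along at the transition state of channel 2. As a single figure, the three forming and breaking bonds have made 72% of their change in bond order on average at the transition state of channel 2. In channel 1, C7-H7b stands at 65% of its change in bond order at the transition state of channel 1, and N3-H7b stands at 62% of its change in bond order. On the position of both saddle points, the transition state is late in both channels.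

What remains to ask is how evenly the changes are shared among the bonds of each channel: the synchronicity at the transition state of channel 1, 0.97, and that at the transition state of channel 2, 0.96, are about the same.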